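`COC(=O)[N:5]=[N+:8]=[N-:6].FC(F)[C:2]#[CH:4]`

When the group on C2 of the alkyne is changed, what else changes along with the barrier of this azide cycloaddition?

Good question; let us take it slowly. One position varies, the group on C2, and four groups are tried there: difluoromethyl, (methoxycarbonyl)methyl, dimethoxymethyl and oxazol-2-yl. Everything else stays put. One member as drawn shows the reaction: `COC(=O)[N:5]=[N+:8]=[N-:6].FC(F)[C:2]#[CH:4]>>COC(=O)[n:5]1[n:8][n:6][cH:4][c:2]1C(F)F`. The azide `COC(=O)[N:5]=[N+:8]=[N-:6]` is the same partner every time. Its two end nitrogens are the ones that react: N5 carries the methoxycarbonyl group and bonds to C2, and N6 bonds to C4. Two bonds form in every member, N5-C2 and N6-C4, and the triple bond C2-C4 of the alkyne `C#CC(F)F` ends up as a ring bond. The product `COC(=O)n1nncc1C(F)F` holds a ring of five atoms.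

Now look at what differs. The group sits directly on C2, one of the two carbons that take up a new bond, and C4 carries its hydrogen in every member. Beside the difluoromethyl alkyne stand `[CH:4]#[C:2]CC(=O)OC`, `[CH:4]#[C:2]C(OC)OC` and `[CH:4]#[C:2]c1ncco1`. In difluoromethyl and dimethoxymethyl, the carbon bound to C2 bears two heteroatoms, fluorine or oxygen, and one hydrogen. In (methoxycarbonyl)methyl, a methylene end stands between C2 and the ester group. In oxazol-2-yl, C2 is bound directly to a ring carbon. That ring has five atoms, and the carbon stands between its oxygen and its nitrogen.

How high is the climb for each? One convention covers what comes next: unless something else is named, barriers are counted from the separated molecules and given in electronic energy, in the gas phase, at ωB97M-V/def2-TZVP//B3LYP-D3(BJ)/def2-SVP. In the calculation, the barrier in electronic energy above the separated molecules at ωB97M-V/def2-TZVP//B3LYP-D3(BJ)/def2-SVP in the gas phase for the (methoxycarbonyl)methyl member, 17.6 kcal/mol, is lower than that for the difluoromethyl member, 19.3 kcal/mol. The remaining pair is computed as well, and the barrier in electronic energy above the separated molecules at ωB97M-V/def2-TZVP//B3LYP-D3(BJ)/def2-SVP in the gas phase for the oxazol-2-yl member, 20.4 kcal/mol, is higher than that for the dimethoxymethyl member, 18.5 kcal/mol. The four members cover a range of 2.8 kcal/mol between the lowest and the highest value of the barrier in electronic energy above the separated molecules at ωB97M-V/def2-TZVP//B3LYP-D3(BJ)/def2-SVP in the gas phase in the series.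

Take the transition states next. By bond order is meant the Wiberg bond order in the IAO basis, at B3LYP-D3(BJ)/def2-SVP. How far have the two new bonds come? In the calculation, the transition state is early in all four members. The two forming bonds have made 23% of their change in bond order on average at the transition state of the difluoromethyl member, and the two forming bonds have made 23% of their change in bond order on average at the transition state of the oxazol-2-yl member. How evenly do the two new bonds change? For the computed structures, in rising order of the synchronicity at the transition state: the oxazol-2-yl member, 0.82; the (methoxycarbonyl)methyl member, 0.88, and the dimethoxymethyl member, 0.91, and the difluoromethyl member, 0.93, about the same.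

Next come the distances themselves. The optimised structures have N5-C2 at 2.19 Å and N6-C4 at 2.15 Å at the transition state of the difluoromethyl member, and N5-C2 at 2.24 Å and N6-C4 at 2.11 Å at the transition state of the (methoxycarbonyl)methyl member. They also have N5-C2 at 2.21 Å and N6-C4 at 2.13 Å at the transition state of the dimethoxymethyl member, and N5-C2 at 2.27 Å and N6-C4 at 2.06 Å at the transition state of the oxazol-2-yl member. Does the N5-C2 distance go along with the barrier here? Among the four members, in two of the three pairs that differ in both, the lower barrier in electronic energy above the separated molecules at ωB97M-V/def2-TZVP//B3LYP-D3(BJ)/def2-SVP in the gas phase goes with the shorter N5-C2 distance at the transition state, in the other one with the longer: the two do not go one way together; in one further pair the barrier differs though that distance does not.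

Now the reaction energies. Computed for each member, they stand in rising order of the reaction energy in electronic energy between the separate, relaxed molecules of the two sides at ωB97M-V/def2-TZVP//B3LYP-D3(BJ)/def2-SVP in the gas phase: the (methoxycarbonyl)methyl member, -69.6 kcal/mol; the difluoromethyl member, -68.5 kcal/mol, and the dimethoxymethyl member, -67.8 kcal/mol, about the same; the oxazol-2-yl member, -64.3 kcal/mol. Does the reaction energy go along with the barrier here? Among the four members, in every pair that differs in both, the lower barrier in electronic energy above the separated molecules at ωB97M-V/def2-TZVP//B3LYP-D3(BJ)/def2-SVP in the gas phase goes with the lower reaction energy between the separate, relaxed molecules of the two sides.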